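Start with what hangs on the reacting atoms in `CN(C)C(=O)[C:5]#[N+:1][N-:2]C.C/[CH:4]=[N:6]/C>>CN(C)C(=O)[C:5]1=[N:1][N:2](C)[C@@H:4](C)[N:6]1C`. On the left, C5 is bonded to the carbonyl carbon of a dimethylamide group and to N1, and N2 at the far end of that chain carries a methyl group. N1 bears the formal plus charge and N2 the formal minus charge. In the imine partner, C4 carries a methyl group and one hydrogen, and N6 carries a methyl group.

As drawn, from left to right, this step is a 1,3-dipolar cycloaddition of a nitrile imine to an imine.

Two new bonds form, C5-N6 and N2-C4. N6-C4, drawn double in the imine, drops to a single bond. C5-N1, drawn triple on the left, stands double in the product. On the right, C5, N1, N2, C4 and N6 make up a ring of five atoms, and neither formal charge remains. At the saddle point the reacting atoms form a ring of five atoms.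

A chemist planning this step has three plain questions. How high is the barrier to that saddle point? How much energy separates the two sides? And how far does each barrier differ from one level to another?

The saddle point and the minima on both sides were optimised at B3LYP-D3(BJ)/def2-SVP, and each other level is a single point on those geometries. The level is B3LYP-D3(BJ)/def2-SVP in the gas phase, the energies are given in electronic energy and a barrier is counted from the separated molecules, unless something else is named.

For this step, the calculation finds a 2.6 kcal/mol barrier in electronic energy above the separated molecules at B3LYP-D3(BJ)/def2-SVP in the gas phase. A single point on the same saddle point gives an 11.6 kcal/mol barrier in electronic energy above the separated molecules at B3LYP/6-31G(d)//B3LYP-D3(BJ)/def2-SVP in the gas phase. The remaining level returns a 7.7 kcal/mol barrier in electronic energy above the separated molecules at ωB97X-D/6-311+G(d,p)//B3LYP-D3(BJ)/def2-SVP in the gas phase.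

Now the reaction energies, in the same sequence of levels. The starting figure for the ring product is a reaction energy of -60.2 kcal/mol in electronic energy between the separate, relaxed molecules of the two sides at B3LYP-D3(BJ)/def2-SVP in the gas phase. Next comes a reaction energy of -49.7 kcal/mol in electronic energy between the separate, relaxed molecules of the two sides at B3LYP/6-31G(d)//B3LYP-D3(BJ)/def2-SVP in the gas phase. The third figure is a reaction energy of -63.0 kcal/mol in electronic energy between the separate, relaxed molecules of the two sides at ωB97X-D/6-311+G(d,p)//B3LYP-D3(BJ)/def2-SVP in the gas phase.

That leaves the barrier, measured against the level at which the geometry was found. Going from B3LYP-D3(BJ)/def2-SVP to B3LYP/6-31G(d)//B3LYP-D3(BJ)/def2-SVP, in electronic energy in the gas phase, raises the barrier, counted from the separated molecules, by 9.0 kcal/mol. Going from B3LYP-D3(BJ)/def2-SVP to ωB97X-D/6-311+G(d,p)//B3LYP-D3(BJ)/def2-SVP, in electronic energy in the gas phase, raises the barrier, counted from the separated molecules, by 5.1 kcal/mol.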